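The forecaster could see the structures, the bonds that change, the level and the medium; it could see no energy, no distance and no bond order from the calculation. The step in question is drawn as `COc1cccc(/[CH:7]=[CH:4]/[O:1][CH2:3][CH:8]=[CH2:5])c1>>COc1cccc([C@@H:7]([CH2:5][CH:8]=[CH2:3])[CH:4]=[O:1])c1`. As drawn, from left to right, this step is a Claisen-type [3,3]-sigmatropic rearrangement of an allyl vinyl or allyl aryl ether, sulfide or amine.

The structures can be read directly. In the reactant, O1 links C3 of the allyl unit to C4 of the vinyl unit. C4 is double-bonded to C7, and C7 carries a benzene ring with a methoxy group in the meta position. At the other end of the allyl unit, C8 is double-bonded to the methylene end C5. In the product C7-C5 is a new bond and O1-C3 is lost. C4-O1 rises to a double bond, and so does C3-C8. C7-C4 drops to a single bond, and so does C8-C5. At the saddle point under discussion, the six reacting atoms form a ring that lies roughly as in the boat form of cyclohexane.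

The forecaster reasoned that the boat would cost energy through eclipsing of the two allylic fragments and poorer alignment of their termini. It reasoned that the aryl group would stabilise the reactant by conjugation with the vinyl ether double bond. It also thought that this group would support partial radical or cationic character on C7 in the transition state. The forecaster concluded that these effects should leave the barrier near that of an unsubstituted system, or a little beneath it. It judged the methoxy group too remote to matter, and it assumed no extra penalty from the unsubstituted allyl fragment. The forecaster inferred a definite barrier from these considerations. It expected O1-C3 to be stretched at the saddle point and C7-C5 to remain longer still, given the loosening effect of the aryl group and the poorer overlap in the boat. The forecaster concluded that a central transition state would go with a marked release of energy and only partial bonding changes at the saddle point.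

Energies come next. The setting, unless another is named: electronic energy, ωB97M-V/def2-TZVP//B3LYP-D3(BJ)/def2-SVP, the gas phase, with a barrier measured from the minimum at the reactant end of the path. The calculation arrives at a 35.6 kcal/mol barrier at ωB97M-V/def2-TZVP//B3LYP-D3(BJ)/def2-SVP in the gas phase, in electronic energy, above the minimum at the reactant end of the path. The blind forecast of 31.0 kcal/mol for the barrier in electronic energy above the minimum at the reactant end of the path at ωB97M-V/def2-TZVP//B3LYP-D3(BJ)/def2-SVP in the gas phase turned out 4.6 kcal/mol too low. The step as a whole comes to a -15.2 kcal/mol reaction energy at ωB97M-V/def2-TZVP//B3LYP-D3(BJ)/def2-SVP in the gas phase, in electronic energy, between the minima at the two ends of the path.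

Now the geometry, beginning with the new carbon-carbon bond, which ends at a C7-C5 distance of 1.53 Å at the product end of the path. The saddle-point structure has a C7-C5 distance of 2.46 Å at the transition state. The forecast of 2.35 Å for C7-C5 turned out 0.11 Å too short, which counts as a hit. The carbon-oxygen bond that breaks starts from an O1-C3 distance of 1.42 Å at the reactant end of the path. In the optimised saddle point it stands at an O1-C3 distance of 2.01 Å at the transition state. The forecast of 1.95 Å for O1-C3 turned out 0.06 Å too short, which counts as a hit.

There remains the position of the transition state on the path. By bond order is meant the Wiberg bond order in the IAO basis, by charge the IAO charge, at B3LYP-D3(BJ)/def2-SVP. The two bonds that form and break show a C7-C5 bond order of 0.25 at the transition state and an O1-C3 bond order of 0.36. C7-C5 has covered 25% of the way to its product bond order, and O1-C3 has covered 62% of the way to its product bond order. Around the ring, the other bonds show a C4-O1 bond order of 1.45 and a C3-C8 bond order of 1.41. Beside them stand a C7-C4 bond order of 1.43 and a C8-C5 bond order of 1.55. O1 carries -0.32 e on O1 at the reactant end of the path and then -0.42 e on O1 at the transition state. C3 carries -0.04 e on C3 at the reactant end of the path and then -0.13 e on C3 at the transition state. At the transition state, O1-C3 is further along than C7-C5. Along the path O1-C3 changes before C7-C5, and along the path the bonds change in one stage. On average the two forming and breaking bonds stand at 44% of their change in bond order at the transition state. The blind forecast that the transition state would be central holds: the transition state is central.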